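`C[CH:5](C)[NH:7][CH:2]=[O:9]`

A: C5-O9 and C5-N7 are the two bonds at stake in `C[CH:5](C)[NH:7][CH:2]=[O:9]>>[H]/[N:7]=[CH:2]/[O:9][CH:5](C)C`. C5-O9 forms and C5-N7 breaks, which carries the carbon with the two methyl groups from nitrogen to oxygen.

B: And what happens between N7 and O9, on C2?

A: C2 stays bonded to both atoms on each side of the arrow. N7-C2 rises to a double bond, and C2-O9 drops to a single bond.

B: Does any hydrogen have to shift as well?

A: The drawings show none doing so. N7 carries one hydrogen on both sides, and so does C2. At the saddle point the reacting atoms form a ring of four atoms: C5, N7, C2 and O9.

B: Where do the geometries come from?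

A: The saddle point and the minima on both sides were optimised at B3LYP-D3(BJ)/def2-SVP. Both M06-2X/def2-TZVP and ωB97M-V/def2-TZVP are single points on those geometries.

B: That leaves two open questions. What does each of the other levels do to the barrier, and how high is the barrier at each level?

A: Let me fix the convention for the numbers: unless something else is named, an energy here is an electronic energy at B3LYP-D3(BJ)/def2-SVP in the gas phase, and a barrier is counted from the minimum at the reactant end of the path. Now the shifts, one level after the other. Set against B3LYP-D3(BJ)/def2-SVP, M06-2X/def2-TZVP//B3LYP-D3(BJ)/def2-SVP raises the barrier, counted from the minimum at the reactant end of the path, by 4.6 kcal/mol, both in electronic energy in the gas phase.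

B: And the remaining level?

A: Set against B3LYP-D3(BJ)/def2-SVP, ωB97M-V/def2-TZVP//B3LYP-D3(BJ)/def2-SVP raises the barrier, counted from the minimum at the reactant end of the path, by 1.3 kcal/mol, both in electronic energy in the gas phase.

B: What are the barriers themselves, then?

A: In the calculation, the barrier in electronic energy above the minimum at the reactant end of the path in the gas phase, always with the saddle point and the minima on both sides as optimised at B3LYP-D3(BJ)/def2-SVP, comes to 69.2 kcal/mol at B3LYP-D3(BJ)/def2-SVP, 73.8 kcal/mol at M06-2X/def2-TZVP and 70.5 kcal/mol at ωB97M-V/def2-TZVP.

B: What separates the two ends of the path, the reactant minimum and the product minimum?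

A: For the step from the amide to its rearranged product, the calculation gives a reaction energy in electronic energy between the minima at the two ends of the path at B3LYP-D3(BJ)/def2-SVP in the gas phase that comes to 19.0 kcal/mol. Next stands a reaction energy in electronic energy between the minima at the two ends of the path at M06-2X/def2-TZVP//B3LYP-D3(BJ)/def2-SVP in the gas phase that comes to 15.9 kcal/mol. The remaining entry is a reaction energy in electronic energy between the minima at the two ends of the path at ωB97M-V/def2-TZVP//B3LYP-D3(BJ)/def2-SVP in the gas phase that comes to 17.0 kcal/mol.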